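Which bonds have to be made and broken in `C/[CH:4]=[CH:3]/N[CH:1]=[CH2:2].[H][H]>>C[CH2:4][CH:3]1N[CH:1]1[CH3:2]`? Ha-Hb breaks. C4-Ha forms on the carbon that bears the methyl group, and C2-Hb forms on the methylene end. C3-C1 forms as well, and in the product as drawn it closes a ring of three atoms with the nitrogen. C1-C2 drops to a single bond; C3-C4 drops to a single bond too. At the saddle point the reacting atoms form a ring of six atoms: C1, C2, Hb, Ha, C4 and C3.

A sceptic asks next where that structure comes from. The saddle point and the minima on both sides were optimised at B3LYP-D3(BJ)/def2-SVP, and every other level is a single point on those geometries. Three things have to be known. How high is the barrier at the geometry's own level? What does each other level give on the same structures? And how far does each of those numbers lie from the first?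

The level is B3LYP-D3(BJ)/def2-SVP in the gas phase and the energies are given in electronic energy, unless something else is named; a barrier is counted from the separated molecules. The calculation finds a barrier in electronic energy above the separated molecules at B3LYP-D3(BJ)/def2-SVP in the gas phase that comes to 49.3 kcal/mol.

The first single point to ask about strikes the dispersion term out of the energy. That level yields a barrier in electronic energy above the separated molecules at B3LYP/def2-SVP//B3LYP-D3(BJ)/def2-SVP in the gas phase that comes to 53.5 kcal/mol. The next level changes both the functional and the basis set, so the question has to be put again. Here the computed value is a barrier in electronic energy above the separated molecules at M06-2X/def2-TZVP//B3LYP-D3(BJ)/def2-SVP in the gas phase that comes to 52.7 kcal/mol. One level remains, and its single point brings a barrier in electronic energy above the separated molecules at ωB97M-V/def2-TZVP//B3LYP-D3(BJ)/def2-SVP in the gas phase that comes to 52.2 kcal/mol.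

Now the distances between these numbers, taken in the same order. For the dispersion term, at B3LYP-D3(BJ)/def2-SVP, in electronic energy, the D3(BJ) dispersion term lowers the barrier, counted from the separated molecules, by 4.2 kcal/mol. Next, going from B3LYP-D3(BJ)/def2-SVP to M06-2X/def2-TZVP//B3LYP-D3(BJ)/def2-SVP, in electronic energy in the gas phase, raises the barrier, counted from the separated molecules, by 3.5 kcal/mol. Finally, going from B3LYP-D3(BJ)/def2-SVP to ωB97M-V/def2-TZVP//B3LYP-D3(BJ)/def2-SVP, in electronic energy in the gas phase, raises the barrier, counted from the separated molecules, by 3.0 kcal/mol.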